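`C[C:4](O)=[O:9].N[CH:8](O)O`

The bonds to be made, C8-C4 and H8-O9, and the bond to be broken, C8-H8, are read from the labelled reaction `C[C:4](O)=[O:9].N[CH:8](O)O>>C[C:4](O)([OH:9])[C:8](N)(O)O`. Steps of two public data sets, computed anew, with the same pattern of forming, breaking and order-changing bonds between the same elements make up its class. The left-hand molecule, `C[C:4](O)=[O:9]`, is acetic acid. Its C4 is the carboxyl carbon: it bears a methyl group, a hydroxyl group and O9, drawn as a doubly bonded oxygen with no hydrogen on it. The partner, `N[CH:8](O)O`, is an open-chain molecule with one carbon, C8, held by four single bonds: to an amino nitrogen, to two hydroxyl oxygens and to H8, the one hydrogen on that carbon. Neither structure carries a formal charge, and neither contains a ring. Two bonds form in this step and one breaks, all three at the reacting atoms. The C8-H8 bond breaks, and H8 ends up on O9, where H8-O9 forms. C8-C4 forms and joins the two carbons. C4-O9 drops to a single bond in the same step. The methyl group and the hydroxyl group on C4 stay attached throughout, as do the amino group and both hydroxyl groups on C8; none of their bonds changes. At the saddle point the reacting atoms C4, O9, H8 and C8 form a ring of four atoms. The product, `C[C:4](O)([OH:9])[C:8](N)(O)O`, is one molecule, and what is new in it is the carbon-carbon bond C8-C4 and the hydroxyl group made of O9 and the former H8: C4 now bears the methyl group and two hydroxyl groups, and C8 bears the amino group and two hydroxyl groups. Gas phase, electronic energies, barriers from the separated molecules; the geometries come from B3LYP-D3(BJ)/def2-SVP. This step's barrier reads 81.0 kcal/mol at B3LYP/def2-SVP and 75.9 kcal/mol at B3LYP-D3(BJ)/def2-SVP, a move by -5.1 kcal/mol. The class's own record, 89 steps computed alike: a median move of -4.8 kcal/mol, eight of ten from -6.6 kcal/mol to -3.8 kcal/mol: this step lies inside that span. A next step of this class computed alike: its barrier at B3LYP/def2-SVP plus the class's median, give or take 1.8 kcal/mol, is what to expect at B3LYP-D3(BJ)/def2-SVP: it held in eight of ten or more of these steps. For this step too the sum came within the allowance: 76.2 kcal/mol, 0.3 kcal/mol from its barrier at B3LYP-D3(BJ)/def2-SVP; taken as it is, the barrier at B3LYP/def2-SVP misses that at B3LYP-D3(BJ)/def2-SVP by 5.1 kcal/mol; this step is itself among the 89 steps counted.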